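The bonds to make in `C/[CH:3]=[N+:5](/C)[O-:2].CC(C)(Br)[CH:4]=[O:7]>>CC(C)(Br)[C@@H:4]1[O:2][N:5](C)[C@H:3](C)[O:7]1` are C3-O7 and O2-C4. C3-N5 and O7-C4 each drop to a single bond. On the left, N5 carries a formal plus charge and O2 a formal minus charge; on the right, both charges are gone. C3 carries a methyl group, and C4 carries the carbon with the bromine and two methyl groups. Both groups stay where they are as drawn. C3, N5, O2, C4 and O7 make up the five-membered ring of `C[C@@H]1O[C@H](C(C)(C)Br)ON1C`.

As drawn, from left to right, this step is a 1,3-dipolar cycloaddition of a nitrone to a carbonyl group.

Note to self on the geometries: the saddle point, of exo shape, and the minima on both sides were optimised at B3LYP-D3(BJ)/def2-SVP. Every other level here is a single point on those geometries. Open questions: how high is the barrier at each level, and how far apart do the numbers for the whole step lie?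

Convention for these notes: what follows is electronic energy at B3LYP-D3(BJ)/def2-SVP in the gas phase wherever nothing else is named, with each barrier counted from the separated molecules. Start with the level of the geometries themselves, where the saddle point carries a barrier in electronic energy above the separated molecules at B3LYP-D3(BJ)/def2-SVP in the gas phase that comes to 4.6 kcal/mol. The step as a whole comes with a reaction energy in electronic energy between the separate, relaxed molecules of the two sides at B3LYP-D3(BJ)/def2-SVP in the gas phase that comes to -18.7 kcal/mol.

Next, the same functional with another basis set. The calculation has a barrier in electronic energy above the separated molecules at B3LYP-D3(BJ)/def2-TZVP//B3LYP-D3(BJ)/def2-SVP in the gas phase that comes to 9.9 kcal/mol. Set against B3LYP-D3(BJ)/def2-SVP, B3LYP-D3(BJ)/def2-TZVP//B3LYP-D3(BJ)/def2-SVP raises the barrier, counted from the separated molecules, by 5.3 kcal/mol, both in electronic energy in the gas phase. For the step as a whole there is a reaction energy in electronic energy between the separate, relaxed molecules of the two sides at B3LYP-D3(BJ)/def2-TZVP//B3LYP-D3(BJ)/def2-SVP in the gas phase that comes to -11.5 kcal/mol.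

Now the basis set of the geometries again, this time with another functional. Here the saddle point carries a barrier in electronic energy above the separated molecules at ωB97X-D/def2-SVP//B3LYP-D3(BJ)/def2-SVP in the gas phase that comes to 5.3 kcal/mol. Set against B3LYP-D3(BJ)/def2-SVP, ωB97X-D/def2-SVP//B3LYP-D3(BJ)/def2-SVP moves the barrier, counted from the separated molecules, by 0.7 kcal/mol, which counts as about the same, both in electronic energy in the gas phase. The step as a whole comes with a reaction energy in electronic energy between the separate, relaxed molecules of the two sides at ωB97X-D/def2-SVP//B3LYP-D3(BJ)/def2-SVP in the gas phase that comes to -24.3 kcal/mol.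

The remaining level changes functional and basis set at once. Set against B3LYP-D3(BJ)/def2-SVP, M06-2X/6-31G(d)//B3LYP-D3(BJ)/def2-SVP lowers the barrier, counted from the separated molecules, by 3.2 kcal/mol, both in electronic energy in the gas phase. The whole step carries a reaction energy in electronic energy between the separate, relaxed molecules of the two sides at M06-2X/6-31G(d)//B3LYP-D3(BJ)/def2-SVP in the gas phase that comes to -31.6 kcal/mol. The saddle point carries a barrier in electronic energy above the separated molecules at M06-2X/6-31G(d)//B3LYP-D3(BJ)/def2-SVP in the gas phase that comes to 1.4 kcal/mol, alongside a barrier in electronic energy above the complex of the two partners at M06-2X/6-31G(d)//B3LYP-D3(BJ)/def2-SVP in the gas phase that comes to 13.4 kcal/mol. Keep basis-set superposition in mind: with a double-zeta basis, partners that sit close use each other's basis functions, so the complex and the saddle point both come out a few kcal/mol too low relative to the separated molecules. Outside that comparison, ωB97M-V/def2-TZVP, which benchmarks usually find more accurate, gives this step a reaction energy of -23.3 kcal/mol on the same geometries. ωB97M-V/def2-TZVP also gives this step a barrier of 5.8 kcal/mol above the separated molecules, though there it is not clearly the better level.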